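The forecaster thought first of a product that should lie high above the reactant, with an oxonium oxygen and an enolate oxygen in one small molecule and nothing around it that would soften the separation of charge. Let us put the structures on the board and go through it slowly.

We start from `O=C[C@@H:9]1[O:5][CH2:4]1`. It has a three-membered ring made of C9, O5 and C4. C9 carries the aldehyde group and the hydrogen H9, and C4 is a methylene carbon. We end at `[O-]C=[C:9]=[O+:5][CH3:4]`. Reading the two drawings side by side, C9-H9 breaks, C9-C4 breaks, and C4-H9 forms, so that C4 ends as a methyl group on O5. O5 stays bonded to both carbons throughout. H9 crosses the very bond that opens, and so C9, C4 and H9 make up a small triangle of reacting atoms.

From there the forecaster reasoned that opening the ring at its carbon-carbon bond would already be costly, and that a hydrogen shift through a three-centre arrangement would add to the cost. It reasoned that the aldehyde group and the lone pairs on O5 could help somewhat, but that they would not pay for the charge separation. The forecaster concluded that the barrier should be very high. Because the product was thought to lie so high, the forecaster expected a transition state that would look like the product. In the forecaster's view the ring bond would be stretched past an ordinary bond without being completely severed. The hydrogen was expected to be past the midpoint of its way to C4, with the new bond to it still moderately stretched.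

Now we turn to the optimised geometries, bond by bond. We begin with the hydrogen at its old position, where we find C9-H9 at 1.10 Å at the reactant end of the path. At the saddle point the calculation has C9-H9 at 1.54 Å at the transition state. On the other side of the triangle, the new bond shows C4-H9 at 1.18 Å, to be set beside C4-H9 at 1.10 Å at the product end of the path. On this distance, the blind forecast of 1.35 Å for C4-H9 at the transition state is 0.17 Å longer than the calculated value.

Next comes the ring bond. In the epoxide we read C9-C4 at 1.48 Å at the reactant end of the path, and the saddle point geometry has C9-C4 at 1.83 Å at the transition state. The forecast of 2.05 Å for C9-C4 is 0.22 Å longer than the calculated value.

Distances are one measure; bond orders are another, and for these we need a convention: charges are IAO charges and bond orders are Wiberg bond orders in the IAO basis, at B3LYP-D3(BJ)/def2-SVP. For the hydrogen transfer, C9-H9 has made 77% of its change in bond order at the transition state, and C4-H9 has made 69% of its change in bond order. For the ring opening, C9-C4 has made 63% of its change in bond order. Across these, the three forming and breaking bonds have made 70% of their change in bond order on average. The bond from C9 to O5, which is outside the triangle, has a C9-O5 bond order of 1.03. As to where the saddle point lies on the path, the blind forecast that the transition state would be late holds: the saddle point is late.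

What remains is the energy, and here is how we count it: unless something else is named, an energy here is an electronic energy at M06-2X/def2-TZVP on geometries from B3LYP-D3(BJ)/def2-SVP in the gas phase, and a barrier is counted from the minimum at the reactant end of the path. For the two ends, we obtain a reaction energy in electronic energy between the minima at the two ends of the path at M06-2X/def2-TZVP//B3LYP-D3(BJ)/def2-SVP in the gas phase that comes to 48.2 kcal/mol. For the climb out of the epoxide, the computed path shows a barrier of 78.9 kcal/mol in electronic energy above the minimum at the reactant end of the path at M06-2X/def2-TZVP//B3LYP-D3(BJ)/def2-SVP in the gas phase. With regard to that height, the blind forecast of 68.0 kcal/mol for the barrier in electronic energy above the minimum at the reactant end of the path at M06-2X/def2-TZVP//B3LYP-D3(BJ)/def2-SVP in the gas phase lies 10.9 kcal/mol under the calculated value.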